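`C1CC[S:8]CC1.C[CH2:6][Cl:4]`

S8 is bonded to two ring carbons, and C6 carries a methyl group and Cl4: `C1CC[S:8]CC1.C[CH2:6][Cl:4]>>C[CH2:6][S+:8]1CCCCC1.[Cl-:4]`. The sulfide is a saturated ring of six atoms with nothing else attached to it. Looking at the drawing as a bench chemist would, S8-C6 forms and C6-Cl4 breaks, and two neutral molecules end up as a charged sulfur species and a chloride anion. As drawn, from left to right, this step is a bimolecular alkylation of a sulfide by an alkyl halide to a sulfonium salt.

Before any numbers, here is how the structures were read blind. The forecaster reasoned that a neutral sulfur would be a decent attacker, though not an anionic one. It expected the primary carbon C6 to be open to attack with only its one methyl group nearby. The forecaster judged chloride a fair leaving group. It reasoned that the polar surroundings should help the ion-like saddle point more than the neutral reactants. The forecaster concluded that the barrier would be the one typical of a neutral sulfur on a primary chloride. It expected the ring's carbons to lower that barrier a little. The forecaster thought that making two ions from two neutrals would cost energy. It expected the surroundings to pay back part of that cost, and it expected the products to stay above the reactants.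

So how high is the climb? Energies are given in electronic energy at ωB97M-V/def2-TZVP//B3LYP-D3(BJ)/ma-def2-SVP (with p functions on hydrogen) in a conductor-like polarizable continuum model of acetonitrile, unless something else is named, and a barrier is counted from the separated molecules; the geometries were optimised in that medium too. The calculation arrives at a 22.0 kcal/mol barrier in electronic energy above the separated molecules at ωB97M-V/def2-TZVP//B3LYP-D3(BJ)/ma-def2-SVP (with p functions on hydrogen) in a conductor-like polarizable continuum model of acetonitrile. For the height of the climb, the blind forecast of 25.0 kcal/mol for the barrier in electronic energy above the separated molecules at ωB97M-V/def2-TZVP//B3LYP-D3(BJ)/ma-def2-SVP (with p functions on hydrogen) in a conductor-like polarizable continuum model of acetonitrile was 3.0 kcal/mol too high.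

A barrier can be quoted in several kinds of energy. Zero-point energy comes next, with a 21.7 kcal/mol barrier in electronic energy with zero-point energy above the separated molecules at ωB97M-V/def2-TZVP//B3LYP-D3(BJ)/ma-def2-SVP (with p functions on hydrogen) in a conductor-like polarizable continuum model of acetonitrile. Enthalpy brings a 22.2 kcal/mol barrier in enthalpy above the separated molecules at ωB97M-V/def2-TZVP//B3LYP-D3(BJ)/ma-def2-SVP (with p functions on hydrogen) in a conductor-like polarizable continuum model of acetonitrile. The step to free energy gives a 31.5 kcal/mol barrier in free energy (harmonic, 1 atm) above the separated molecules at ωB97M-V/def2-TZVP//B3LYP-D3(BJ)/ma-def2-SVP (with p functions on hydrogen) in a conductor-like polarizable continuum model of acetonitrile. The treatment of the low modes then gives a 33.0 kcal/mol barrier in free energy (low modes after Grimme, 1 atm) above the separated molecules at ωB97M-V/def2-TZVP//B3LYP-D3(BJ)/ma-def2-SVP (with p functions on hydrogen) in a conductor-like polarizable continuum model of acetonitrile. The standard state of a free energy for dissolved molecules is the reference pressure or concentration at which each species is taken to be present. On the molar standard state, the harmonic route comes to a 29.6 kcal/mol barrier in free energy (harmonic, 1 M) above the separated molecules at ωB97M-V/def2-TZVP//B3LYP-D3(BJ)/ma-def2-SVP (with p functions on hydrogen) in a conductor-like polarizable continuum model of acetonitrile. The same standard state with the low modes after Grimme stands at a 31.1 kcal/mol barrier in free energy (low modes after Grimme, 1 M) above the separated molecules at ωB97M-V/def2-TZVP//B3LYP-D3(BJ)/ma-def2-SVP (with p functions on hydrogen) in a conductor-like polarizable continuum model of acetonitrile.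

Now the same structures at other levels of theory. Keeping the structures of the saddle point and of the minima on both sides as B3LYP-D3(BJ)/ma-def2-SVP (with p functions on hydrogen) gave them, the barrier in electronic energy above the separated molecules in a conductor-like polarizable continuum model of acetonitrile is 13.6 kcal/mol at B3LYP-D3(BJ)/ma-def2-SVP (with p functions on hydrogen), 22.7 kcal/mol at M06-2X/def2-TZVP, 22.4 kcal/mol at ωB97X-D/def2-TZVP and 22.0 kcal/mol at ωB97M-V/def2-TZVP.

How much does the surrounding medium matter to the climb? Going from the gas phase to a conductor-like polarizable continuum model of acetonitrile at B3LYP-D3(BJ)/ma-def2-SVP (with p functions on hydrogen), both on the geometries optimised in a conductor-like polarizable continuum model of acetonitrile, in electronic energy, lowers the barrier, counted from the separated molecules, by 10.4 kcal/mol. With a second continuum, going from the gas phase to a conductor-like polarizable continuum model of dichloromethane at B3LYP-D3(BJ)/ma-def2-SVP (with p functions on hydrogen), both on the geometries optimised in a conductor-like polarizable continuum model of acetonitrile, in electronic energy, lowers the barrier, counted from the separated molecules, by 9.2 kcal/mol. And with a third, going from the gas phase to a conductor-like polarizable continuum model of water at B3LYP-D3(BJ)/ma-def2-SVP (with p functions on hydrogen), both on the geometries optimised in a conductor-like polarizable continuum model of acetonitrile, in electronic energy, lowers the barrier, counted from the separated molecules, by 10.7 kcal/mol.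

Where does the step lead? The path shows a reaction energy of -7.1 kcal/mol in electronic energy between the minima at the two ends of the path at ωB97M-V/def2-TZVP//B3LYP-D3(BJ)/ma-def2-SVP (with p functions on hydrogen) in a conductor-like polarizable continuum model of acetonitrile. The geometry's own level gives a reaction energy of -10.4 kcal/mol in electronic energy between the minima at the two ends of the path at B3LYP-D3(BJ)/ma-def2-SVP (with p functions on hydrogen) in a conductor-like polarizable continuum model of acetonitrile. The separated species show a reaction energy of -1.8 kcal/mol in electronic energy between the separate, relaxed molecules of the two sides at ωB97M-V/def2-TZVP//B3LYP-D3(BJ)/ma-def2-SVP (with p functions on hydrogen) in a conductor-like polarizable continuum model of acetonitrile. For the end point, the blind forecast of 10.0 kcal/mol for the reaction energy in electronic energy between the separate, relaxed molecules of the two sides at ωB97M-V/def2-TZVP//B3LYP-D3(BJ)/ma-def2-SVP (with p functions on hydrogen) in a conductor-like polarizable continuum model of acetonitrile was 11.8 kcal/mol too high.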